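Where between reactant and product does the transition state of the step `C1CC([C:2]#[N+:6][N-:3][CH:5]=[CH2:4])C1>>C1CC([C:2]2=[N:6][N:3]=[CH:5][CH2:4]2)C1` lie? The step drawn here, read from left to right, is a 1,5-electrocyclisation of an N-vinyl nitrile imine. The left-hand structure is an open chain: a cyclobutyl group sits on C2, C2 is triply bonded to N6, N6 bears the formal positive charge, N3 bears the formal negative charge, and N3 carries the vinyl group made of C5 and C4. The right-hand structure holds a five-membered ring with its two nitrogen atoms side by side and the cyclobutyl group still attached. One bond forms, C2-C4, and none breaks. C5-C4 drops to a single bond. N3-C5 rises to a double bond. C2-N6 is drawn triple on the left and double on the right. Three questions stay open: how far has C2-C4 come at the saddle point, do its two end atoms shift in charge on the way there, and what does the passage cost?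

Take the new bond. Here the bond orders are of Wiberg's kind, in the IAO basis and the charges are IAO charges, at B3LYP-D3(BJ)/def2-SVP. The product has C2-C4 measuring 1.51 Å at the product end of the path, and the optimised saddle point has C2-C4 measuring 2.38 Å at the transition state. The same structure gives C2-C4 with a bond order of 0.33. C2-C4 has covered 26% of the way to its product bond order. Along the chain, the saddle point has C5-C4 with a bond order of 1.55 and N3-C5 with a bond order of 1.37. The two bonds to N6 stand as C2-N6 with a bond order of 2.04 and N3-N6 with a bond order of 1.32.

For one end atom of the new bond, the calculation assigns C2 with a charge of 0.00 e at the reactant end of the path and C2 with a charge of 0.06 e at the transition state. For the other end, it assigns C4 with a charge of -0.38 e at the reactant end of the path and C4 with a charge of -0.38 e at the transition state.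

Where, then, does the saddle point lie? The saddle point is early, and along the path the bonds change in one stage.

Now the energy: energies are given in electronic energy at ωB97M-V/def2-TZVP//B3LYP-D3(BJ)/def2-SVP in the gas phase, unless something else is named, and a barrier is counted from the minimum at the reactant end of the path. The calculation gives a barrier in electronic energy above the minimum at the reactant end of the path at ωB97M-V/def2-TZVP//B3LYP-D3(BJ)/def2-SVP in the gas phase that comes to 14.1 kcal/mol. The step ends with a reaction energy of -48.6 kcal/mol in electronic energy between the minima at the two ends of the path at ωB97M-V/def2-TZVP//B3LYP-D3(BJ)/def2-SVP in the gas phase.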